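I start at the reactant end, with the step as drawn: `Fc1c(F)c(F)c([C:8]([S:7][CH2:1][CH:2]=[CH2:3])=[CH2:5])c(F)c1F>>Fc1c(F)c(F)c([C:8](=[S:7])[CH2:5][CH2:3][CH:2]=[CH2:1])c(F)c1F`. I take the left side atom by atom. S7 is a sulfide sulfur with two carbon neighbours. One neighbour is C1, the methylene of an allyl chain. C1 is joined to C2, and C2 is double-bonded to C3, a terminal methylene. The other neighbour is C8. C8 carries the pentafluorophenyl ring and is double-bonded to C5, a second terminal methylene. So a chain of six atoms runs C3, C2, C1, S7, C8, C5. Its two tips are C3 and C5.

Now the right side. C5 and C3 are bonded, and S7 sits on C8 alone. C8 keeps its ring and has a double bond to S7. C1 is now a terminal methylene, double-bonded to C2. So C5-C3 forms and S7-C1 breaks. C8-S7 rises to a double bond, and C5-C8 drops to a single bond. C1-C2 rises to a double bond, and C2-C3 drops to a single bond. That is my bookkeeping, and I commit to it.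

The step drawn here, read from left to right, is a Claisen-type [3,3]-sigmatropic rearrangement of an allyl vinyl or allyl aryl ether, sulfide or amine.

Now I need my yardsticks. Energies are given in electronic energy at B3LYP-D3(BJ)/def2-SVP in the gas phase and a barrier is counted from the minimum at the reactant end of the path, unless something else is named. By bond order is meant the Wiberg bond order in the IAO basis.

I want energies and distances next. The atoms to watch are C5, C3, S7 and C1. In the calculation, 3% of the way along the stretch of the path in which the bonds change, the electronic energy at B3LYP-D3(BJ)/def2-SVP in the gas phase lies 7.7 kcal/mol above the minimum at the reactant end of the path; C5-C3 measures 2.81 Å (bond order 0.03), S7-C1 measures 1.93 Å (0.89).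

How high is the top of the climb? The step has a 21.9 kcal/mol barrier above the minimum at the reactant end of the path, in electronic energy at B3LYP-D3(BJ)/def2-SVP in the gas phase. Beside it stands a 30.4 kcal/mol barrier above the minimum at the reactant end of the path, in electronic energy at ωB97M-V/def2-TZVP//B3LYP-D3(BJ)/def2-SVP in the gas phase.

Where does the transition state lie? The transition state lies at 52% of the stretch of the path in which the bonds change.

What do C5-C3 and S7-C1 measure around that place? 51% of the way along the stretch of the path in which the bonds change, the electronic energy at B3LYP-D3(BJ)/def2-SVP in the gas phase lies 21.9 kcal/mol above the minimum at the reactant end of the path; C5-C3 measures 2.21 Å (bond order 0.38), S7-C1 measures 2.42 Å (0.42).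

Is the transition state early or late? Early or late is judged here by the bond orders: on average the two forming and breaking bonds have come 49% of their way at the transition state (early under 40%, late over 60%), which makes it central; the place on the way, in per cent of the stretch, is a second measure.

Along the path the bonds change in one stage. At the transition state the reacting atoms form a ring of six atoms in a boat shape.

What do C5-C3 and S7-C1 measure past the top? 97% of the way along the stretch of the path in which the bonds change, the electronic energy at B3LYP-D3(BJ)/def2-SVP in the gas phase lies 5.9 kcal/mol above the minimum at the reactant end of the path; C5-C3 measures 1.61 Å (bond order 0.91), S7-C1 measures 2.85 Å (0.05). At 97% of that stretch the path is not yet at its end: the energy there lies 11.2 kcal/mol above the minimum at the product end of the path. The step has a reaction energy that comes to -5.3 kcal/mol between the minima at the two ends of the path, in electronic energy at B3LYP-D3(BJ)/def2-SVP in the gas phase.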